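How far can the median barrier of a class stand in for the barrier of a single member? One way to find out is to take a case, make the estimate while leaving that case out, and then set the calculation beside it.

What is the case? The reactant is `C[CH2:1][CH:6]([NH2:9])CC[C:5](C)=[O:7]`, an open chain that carries a primary amino group on C6 and a ketone at C5. The product is `[H]/N=C/CCC(C)(O)CC`. With labels on the reacting atoms the step is `C[C:5](CC[CH:6]([NH2:9])[CH2:1]C)=[O:7]>>[H]/[N:9]=[CH:6]/CC[C:5](C)([OH:7])[CH2:1]C`. C1, the methylene carbon of the ethyl group, leaves C6 and goes over to the ketone carbon: C1-C6 breaks and C5-C1 forms. H9 passes from nitrogen to oxygen: N9-H9 breaks and O7-H9 forms. C6-N9 rises to a double bond, and C5-O7 drops to a single bond. At the transition state the reacting atoms form a ring of six atoms.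

To which class does this step belong, and over what are the numbers of that class counted? What makes these reactions one class: C5-C1 and O7-H9 form, C1-C6 and N9-H9 break, and C6-N9 and C5-O7 change their bond order; one reactant molecule; the RGD1 data set, computed anew at B3LYP-D3(BJ)/def2-SVP. Nothing else is shared by rule. The numbers of the class are counted over 47 of the reactions of this class from the RGD1 data set that we have computed anew, each with a path of our own that joins its two ends.

How close does such a card come when it is tried on its own members? An energy is now needed, and the level is ωB97M-V/def2-TZVP//B3LYP-D3(BJ)/def2-SVP in the gas phase and the energies are given in electronic energy, unless something else is named; a barrier is counted from the minimum at the reactant end of the path. The test over the counted reactions ends with a mean absolute error of 12.1 kcal/mol for the card's own estimate of the barrier in electronic energy (the median of the other members), each member left out in turn. As a count of close hits, for 13% of the members the left-out estimate lies within two kcal/mol of the calculated barrier.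

Where does the anchor itself lie? The card holds a median barrier of the class of 69.4 kcal/mol in electronic energy above the minimum at the reactant end of the path.

What does the card say for this reaction once it is taken out of the count? Here the class card's estimate of 69.3 kcal/mol for the barrier in electronic energy above the minimum at the reactant end of the path at ωB97M-V/def2-TZVP//B3LYP-D3(BJ)/def2-SVP in the gas phase, made without this reaction, came out 5.7 kcal/mol too low.

What does the calculation give for the case itself? The climb to the saddle point comes out as a barrier of 75.0 kcal/mol in electronic energy above the minimum at the reactant end of the path at ωB97M-V/def2-TZVP//B3LYP-D3(BJ)/def2-SVP in the gas phase. Between the two ends of the path lies a reaction energy of 8.1 kcal/mol in electronic energy between the minima at the two ends of the path at ωB97M-V/def2-TZVP//B3LYP-D3(BJ)/def2-SVP in the gas phase.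

Can the same card be asked for the geometry of the saddle point? For the breaking bond from nitrogen to hydrogen the class has a 10th-percentile N9-H9 length of 1.05 Å at the transition states of the class, a median N9-H9 length of 1.08 Å and a 90th-percentile N9-H9 length of 1.46 Å. For the breaking carbon-carbon bond there is a 90th-percentile C1-C6 length of 2.52 Å.

How do the card's lengths for this reaction stand beside the optimised structure? That structure has lengths of 2.16 Å for C5-C1 and 1.47 Å for O7-H9 and 2.41 Å for C1-C6 and 1.10 Å for N9-H9 at the transition state. For the two forming bonds, the class card's estimate of 1.97 Å for C5-C1 at the transition state, made without this reaction, came out 0.19 Å too short, and the class card's estimate of 1.57 Å for O7-H9 at the transition state, made without this reaction, came out 0.10 Å too long. For the two breaking bonds, the class card's estimate of 2.38 Å for C1-C6 at the transition state, made without this reaction, came out 0.03 Å too short, and the class card's estimate of 1.08 Å for N9-H9 at the transition state, made without this reaction, came out 0.02 Å too short.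

Which of the four bonds has come furthest at this point? For that question, by bond order is meant the Wiberg bond order in the IAO basis, at B3LYP-D3(BJ)/def2-SVP. Among the carbon-carbon bonds, at the transition state, C5-C1 is less advanced than C1-C6. Set against the transfer of H9, C5-C1 is further along than N9-H9 at the transition state, and at the transition state, N9-H9 and O7-H9 are about equally far along. As for its place on the path, the saddle point is central.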